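`CN(C)C(=O)[C@@H]1C[C@:2]2(C)[N:7]=[CH:8][C@H:9]1[N:3]=[N:5]2`

The bonds to be made and broken are read off the labelled atoms C2, N3, N5, N7, C8 and C9 in `CN(C)C(=O)[C@@H]1C[C@:2]2(C)[N:7]=[CH:8][C@H:9]1[N:3]=[N:5]2>>CN(C)C(=O)[C@@H]1C[C:2](C)=[N:7][CH:8]=[CH:9]1.[N:3]#[N:5]`. As drawn, from left to right, this step is a retro-Diels-Alder loss of dinitrogen from the bridged adduct of an azine and an alkene or allene. The reactant is a single neutral bicycle with C2 and C9 as its bridgeheads, and three bridges of two atoms each connect them: N3 and N5; N7 and C8; and a methylene next to C2 paired with a ring carbon next to C9, which bears the dimethylamide group. C2 also bears a methyl group, and C9 a hydrogen atom. The product side holds two molecules, and no atom on either side carries a formal charge. Two bonds break, C2-N5 and N3-C9, and these cut the N3 and N5 bridge out of the bicycle as dinitrogen. N5-N3, a double bond in the reactant, is a triple bond in that small molecule. No pair of atoms unbonded in the reactant is bonded in the products: each new bond on the product side is an added bond between atoms already joined. C2-N7 rises to a double bond, C9-C8 rises to a double bond, and C8-N7 drops to a single bond. The organic product is a six-membered ring holding one nitrogen atom. C2 and C9 are stereocentres in the reactant and are stereocentres no longer in that ring. Everything here is at B3LYP-D3(BJ)/def2-SVP in the gas phase, the geometries and harmonic frequencies too; in this class one molecule becomes two; for both reaction energies the reactant side's energy is taken off the product side's: a difference between the separate, relaxed molecules of the two sides; free energies are for ideal gases at 298.15 K, each species at 1 atm. In electronic energy the reaction energy is -31.8 kcal/mol, in free energy -46.6 kcal/mol: this step's correction comes to -14.8 kcal/mol. -12.5 kcal/mol is the entropy term by itself: splitting one molecule into two trades vibration for translation and rotation; the rest of the correction, -2.3 kcal/mol, is zero-point energy and thermal enthalpy. Class aside, over 8,144 computed steps in which one molecule becomes two, none larger than 24 non-hydrogen atoms, around a median of -15.1 kcal/mol, four in five of the corrections lie from -17.1 kcal/mol to -13.3 kcal/mol; for a similar step of a class not counted here: take 15.1 kcal/mol off its electronic reaction energy; margin 2.0 kcal/mol. That margin comes from the steps counted, most of which lose a small molecule, and does not hold for every class: many steps that split a molecule take off about 18 kcal/mol. Set apart as this class, 538 counted steps show a median correction of -15.3 kcal/mol, with -15.8 kcal/mol to -14.9 kcal/mol for four in five; this step's own correction lies over that range. With the class known, take 15.3 kcal/mol off a further step's electronic reaction energy to get the one in free energy, with a margin of 0.5 kcal/mol (how far that range reaches from its median); such a margin covers the correction alone and says nothing of how accurate either reaction energy is. For this step the coarser estimate is -46.9 kcal/mol, the computed value -46.6 kcal/mol: 0.3 kcal/mol away, inside the coarser rule's margin of 2.0 kcal/mol. The class's rule yields -31.8 kcal/mol less 15.3 kcal/mol, that is -47.1 kcal/mol, and leaves 0.5 kcal/mol to the computed -46.6 kcal/mol: inside the class's margin of 0.5 kcal/mol; the nearer estimate is the coarser one; since the class's margin is the longer side of the class's range, a step beyond the end nearer the median can still lie inside that margin.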